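Start with the drawing and with what sits on the reacting atoms: `[BH3-:7][NH3+:1].CCOC[CH:5]=[O:8]>>[BH2:7][NH2:1].CCOC[CH2:5][OH:8]`. As drawn, from left to right, this step is a transfer of two hydrogens from an amine borane to a carbonyl group. What do you have on the left? There stands ammonia borane: B7 carries three hydrogens, H7 among them, and N1 carries three, H1 among them, with a formal minus charge on B7 and a formal plus charge on N1. Beside it stands ethoxyacetaldehyde: C5 is the aldehyde carbon, with one hydrogen, a double bond to O8 and a methylene group as its neighbour, and that methylene carries the ethoxy oxygen. Which bonds change? B7-H7 breaks and H1-N1 breaks: H7 passes from B7 to C5, and H1 passes from N1 to O8. H7-C5 forms, H1-O8 forms, and C5-O8 drops to a single bond. On the right stand aminoborane, with neither formal charge, and ethoxyethanol, whose C5 bears two hydrogens and whose O8 is a hydroxyl oxygen. Each barrier stands above the separated molecules; every barrier here is an electronic energy at B3LYP-D3(BJ)/def2-SVP; every structure stays as optimised in the gas phase; a solvent model changes the energy alone. For this step the calculation gives a barrier of 6.3 kcal/mol in a conductor-like polarizable continuum model of acetonitrile and of 7.6 kcal/mol in the SMD (solvation model based on density) continuum model of acetonitrile: the change of model shifts the barrier by +1.3 kcal/mol. Across the 292 steps counted in this class, the shift of the barrier has +1.4 kcal/mol as its median and +1.1 kcal/mol to +1.6 kcal/mol as the span of eight in ten; this step is one of the counted; it lies within that span. With a further step of the class in view, add 1.4 kcal/mol to the value in the conductor-like model of acetonitrile, and the result estimates that step's barrier in the SMD model of acetonitrile; the margin on that is 0.3 kcal/mol, the farthest that the span runs from its median; the margin speaks of the shift alone and leaves open whether either model is right. For the step at hand, 6.3 kcal/mol plus 1.4 kcal/mol gives 7.7 kcal/mol, while the SMD model of acetonitrile gives 7.6 kcal/mol, a distance of 0.1 kcal/mol, inside the margin; with nothing added the gap would be 1.3 kcal/mol.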